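`c12[c:7]([cH:6]ccc2)[c:1](-[n:10]2[c:11](n([n:4][c:9]2-[c:8]2cccc[cH:3]2)CC#CCN2[C@H](C)CCC[C@H]2C)=[O:12])[cH:2]cc1`

Start with the N10-C1 bond, the link between a triazolone ring and a naphthalene unit, in this molecule: `c12[c:7]([cH:6]ccc2)[c:1](-[n:10]2[c:11](n([n:4][c:9]2-[c:8]2cccc[cH:3]2)CC#CCN2[C@H](C)CCC[C@H]2C)=[O:12])[cH:2]cc1`. The step is a biaryl-type turn through the plane. The tail, a butynyl chain ending in a dimethylpiperidine ring, hangs off the ring nitrogen bonded to C11 and N4, well away from the axis. OrbMol v2 (a neural network potential) produced energies and geometries. Now picture the triazolone ring held still while the naphthalene unit sweeps round it, and read off what sits at the edges of each ring. Of the four atoms beside the axis, C11 bears a carbonyl oxygen, C9 bears an aryl ring, C2 bears a hydrogen and C7 belongs to a fused ring. For the labels, the phenyl ring on C9 joins through C8, the carbonyl oxygen is O12, H2 sits on C2, and C7 is a fusion carbon whose neighbour in the other ring holds H6. Going through the plane brings C9 past C2 and C11 past C7.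

The drawing leaves several things open. How tight do those two passes get? How far do the angles at N10 splay to let them happen? Does the phenyl ring sit still meanwhile? What does the whole trip cost, and do the two minima end up level?

Take the shape at the three points, twist first. The twist about N10-C1 runs from about 70° through 3° at the saddle to about 65°. At the saddle point the dihedral angle C9-N10-C1-C7 comes to -177°. Then the contacts on each edge. At the transition state, where C9 meets C2, C8···H2 is down to 2.15 Å. At the saddle point, where C11 meets C7, O12···H6 is down to 1.95 Å. Then the angle on the carbonyl side. At the transition state the angle C11-N10-C1 comes to 130°; it is 124° in the first minimum and 123° in the second minimum. And the phenyl ring joins in. C9-C8 turns as well on the way. The potential approximates ωB97M-V with def2-TZVPD. Now the energies, all kept together in one place for review. The zero is the first minimum, in gas-phase electronic energy, unless noted. The turn costs a 24.4 kcal/mol barrier in electronic energy. The path was traced from one starting conformer. Adding the thermal terms gives a free energy barrier of 24.8 kcal/mol at 298 K (low modes after Grimme). The ledger also carries 23.1 kcal/mol in electronic energy for the reverse step. The second minimum sits 1.3 kcal/mol above the first in electronic energy. The free energy of the step at 298 K comes to 0.7 kcal/mol. A second flat form, C9 beside C7, was left out.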